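Read from the drawing, `CCC[C:4]1=[CH:5][C@@H:7](C)[S:6](=O)(=O)[CH2:9]1>>CCC[C:4](/[CH:5]=[CH:7]/C)=[CH2:9].O=[S:6]=O` carries a methyl group on C7, one of the two carbons bonded to sulfur, and a propyl chain on C4, the ring carbon next to the other one, C9. As drawn, from left to right, this step is a cheletropic loss of sulfur dioxide from a 3-sulfolene to a diene. The left side is a single molecule, `CCC[C:4]1=[CH:5][C@@H:7](C)[S:6](=O)(=O)[CH2:9]1`, a five-membered ring of S6, C7, C5, C4 and C9. S6 carries two oxygens, and each of its two ring bonds ends at a carbon with hydrogen on it: C9 is a methylene carbon, and C7 bears one hydrogen beside its methyl group. C7 is also a stereocentre, with one configuration drawn. The right side is two molecules. One is sulfur dioxide, `O=[S:6]=O`, which holds S6 and both of its oxygens. The other is the open-chain diene `[CH2:9]=[C:4](/[CH:5]=[CH:7]/C)CCC`, whose four diene carbons run C9, C4, C5, C7. C7-S6 breaks and C9-S6 breaks, and the ring is gone. C4-C9 rises to a double bond, C7-C5 rises to a double bond, and C5-C4 drops to a single bond. In the diene, C9 is a methylene end, the propyl chain stands on the inner carbon C4, and the methyl group stands on the terminal carbon C7. C7 is no stereocentre on this side, and the drawing sets its methyl group trans to C4 across the new double bond. The two reaction energies told here are taken between the separate, relaxed molecules of the two sides, as the product side's energy less the reactant side's; the geometries, the harmonic frequencies and the energies all come from one level, B3LYP-D3(BJ)/def2-SVP in the gas phase; the class is one in which one molecule becomes two. The electronic reaction energy of this step, 11.3 kcal/mol, becomes 7.4 kcal/mol with zero-point energy: the correction amounts to -3.9 kcal/mol. Every vibration keeps some energy even at absolute zero, its zero-point energy; one molecule ends as two, so some vibrations have turned into free motion, and the product side holds less zero-point energy. Class aside, over 8,144 computed steps in which one molecule becomes two, none larger than 24 non-hydrogen atoms, -3.8 kcal/mol is the median correction, and from -5.0 kcal/mol to -2.4 kcal/mol lie four in five; without a class to go by, the estimate is the electronic reaction energy less 3.8 kcal/mol, give or take 1.4 kcal/mol. Set apart as this class, 493 counted steps show a median correction of -3.5 kcal/mol, with -3.8 kcal/mol to -3.2 kcal/mol for four in five; this step lies under that range. The class's rule gives a further step's reaction energy with zero-point energy as its electronic reaction energy less 3.5 kcal/mol, give or take 0.3 kcal/mol, that range's farthest reach from its median; a margin here is on the correction alone, not on the reaction energy's own accuracy. Worked on this step, the rule by the count of molecules gives 7.5 kcal/mol; computed: 7.4 kcal/mol; 0.1 kcal/mol apart, inside the count's margin of 1.4 kcal/mol. With the class's median instead, 11.3 kcal/mol less 3.5 kcal/mol makes 7.8 kcal/mol, 0.4 kcal/mol away from the computed 7.4 kcal/mol, outside the class's margin of 0.3 kcal/mol; here the coarser rule comes nearer. With the geometries unchanged, a better level, ωB97M-V/def2-TZVP, gives this step an electronic reaction energy of +19.2 kcal/mol.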